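Take the bonds that have to be made and broken in `O=[C:9](O)[CH:5](O)[CH:2]=[O:1]>>O=[C:9](O)[O:1]/[CH:2]=[CH:5]/O`: C9-O1 has to be made, C5-C9 has to be broken. What changes in this step is this: a carbon-oxygen bond forms, a carbon-carbon bond breaks, a carbon-carbon single bond becomes a double bond and a carbon-oxygen double bond becomes a single bond; the class of this step holds steps that start from one molecule, taken from two public data sets and computed anew, that share one pattern of such changes with it. In the steps of one class the same bonds change and the same ones share an atom; the members have at most 10 non-hydrogen atoms.

What are you looking at on the left? A chain of three carbons. C9 is the carbon of a carboxylic acid group, with a doubly bonded oxygen and a hydroxyl group. C5, the middle carbon, bears one hydrogen and a hydroxyl group of its own. C2 is an aldehyde carbon, with one hydrogen and with O1 as its doubly bonded oxygen. What happens to that chain? C5-C9 breaks, and C9-O1 forms. C5-C2 rises to a double bond, and C2-O1 drops to a single bond. And the reacting atoms at the saddle point? There C9, C5, C2 and O1 form a ring of four atoms. What is new in the product? It is an ester of carbonic acid: O1 bridges C9 and C2, and C9 now bears three oxygens. C2 and C5 share a carbon-carbon double bond, drawn trans, with O1 on C2, the hydroxyl group on C5 and one hydrogen on each carbon.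

One level throughout, B3LYP-D3(BJ)/def2-SVP, geometries and harmonic frequencies included; 298.15 K, an ideal gas at 1 atm; in this class one molecule passes through the saddle point; each barrier is taken from the minimum at the reactant end of the path. To the electronic barrier are added the changes in zero-point energy and thermal enthalpy and the entropy term, which is minus the temperature times the change in entropy. This step's barrier: 66.7 kcal/mol in electronic energy, 65.9 kcal/mol in free energy; the correction is -0.8 kcal/mol. Counted over 244 of the class's steps, the correction has a median of -1.8 kcal/mol; the middle four fifths reach from -3.2 kcal/mol to -0.4 kcal/mol; the step told here lies inside that range. To estimate a further step of this class, take 1.8 kcal/mol off its electronic barrier and expect to be within 1.4 kcal/mol, as for at least four in five counted steps. Here: 64.9 kcal/mol with the median correction, 65.9 kcal/mol by the calculation: 1.0 kcal/mol apart, inside the margin.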